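Take the structures as drawn: `CCOC(=O)C(=O)N[C@H:6]1C(=O)N(c2ccc(C)cc2)[C@@H]1/C=C/c1ccccc1.O=C1c2ccccc2C(=O)[N:7]1[O:3]>>CCOC(=O)C(=O)N[C:6]1C(=O)N(c2ccc(C)cc2)[C@@H]1/C=C/c1ccccc1.O=C1c2ccccc2C(=O)[N:7]1[OH:3]`. What sits around C6? The substrate holds a four-membered lactam ring. C6 is one of its carbons, and you can see that it carries H6, the ring carbonyl and the nitrogen of the ethyl oxalamide side chain. In the phthalimide oxyl, O3 sits on N7, and N7 stands between two carbonyl groups. Which bonds have to change? H6-O3 forms and C6-H6 breaks. The drawing shows a hydrogen atom transfer to the phthalimide N-oxyl radical.

What would you expect from the drawing alone? The forecaster was given the structures, the changing bonds, the method and what was asked, and no number. The forecaster reasoned that the radical left on C6 would gain from the carbonyl on one side and the nitrogen lone pair on the other. The forecaster argued that the oxalyl group would tie up that lone pair, and it thought that the small ring should resist flattening at C6. The forecaster concluded that C6-H6 would be about as strong as the oxygen-hydrogen bond formed in the product. The step should then be close to thermoneutral. The forecaster thought that polar assistance would be weak with electron-poor groups flanking C6. It judged that this oxyl radical would be a sluggish abstractor. H6 should sit near the centre between C6 and O3. The forecaster reasoned that an oxygen-hydrogen bond would be intrinsically shorter than a carbon-hydrogen bond, so H6-O3 should be the shorter of the two at the transition state.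

What are the reference lengths for those two bonds? The optimised structures have C6-H6 of length 1.09 Å at the reactant end and H6-O3 at 0.97 Å at the product end of the path. And at the transition state? There you find H6-O3 at 1.22 Å and C6-H6 at 1.32 Å in the transition state. The forecast of 1.20 Å for H6-O3 ended up 0.02 Å too short. The guess of 1.32 Å for C6-H6 proved right to the printed digit. Now look at the oxyl partner, where the calculation shows N7-O3 at 1.25 Å at the path's start, N7-O3 at 1.32 Å in the transition structure and N7-O3 at 1.37 Å at the path's end.

How high is the barrier? Values are gas-phase electronic energy, measured from the two partners' complex. A neural network potential named OrbMol v2 produced both energies and geometries. The potential mimics ωB97M-V/def2-TZVPD. A small network taught on like steps at the potential's target DFT level adjusted the electronic energies and left the geometries unchanged. This step has a barrier that comes to 24.3 kcal/mol. The blind guess of 15.0 kcal/mol for the barrier turned out 9.3 kcal/mol too low. Where does the step finish? It closes with a 4.3 kcal/mol reaction energy, from start to end of the path, where the products stay together as one complex. At this level, and from complex to complex, the step lies further uphill than the forecast of close to thermoneutral. Only one starting arrangement and conformer of the partners was followed. Zero-point energy is missing from the electronic energies, and a hydrogen moves in this step.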